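`CC(C)(C)[C:8]([C:7]1=[C:2]([CH3:1])CCC1)=[O:5]>>CC(C)(C)/[C:8](=[C:7]1\CCC[C:2]1=[CH2:1])[OH:5]`

`Fc1cccc([C:8]([C:7]2=[C:2]([CH3:1])CCC2)=[O:5])c1>>Fc1cccc(/[C:8](=[C:7]2\CCC[C:2]2=[CH2:1])[OH:5])c1`

The two reactions shown share their class: either one, taken from left to right as drawn, is a [1,5] sigmatropic shift of hydrogen from a methyl group, cis to the carbonyl group, to the oxygen of an enone or enal, giving a dienol.

A single group separates the two structures: the tert-butyl member carries a tert-butyl group on C8, and the 3-fluorophenyl member carries a 3-fluorophenyl group there. On the left-hand side of each reaction stands a ketone. C8 is its carbonyl carbon, double-bonded to O5 and joined to C7 of a five-membered carbon ring. C7 and C2 share the ring double bond, and C2 bears the methyl carbon C1, which holds H1. On the right-hand side stands a dienol, with a hydroxyl group on C8 and a methylene end at C1. The right-hand side has the O5-H1 bond, which the left-hand side lacks, and the C1-H1 bond is gone. C1-C2 rises to a double bond, and so does C7-C8. C2-C7 drops to a single bond, and C8-O5 drops to a single bond. All of this is alike in both reactions. The changed group sits directly on C8, one of the atoms whose bonds change, on both sides: on the left it is bonded to the carbonyl carbon, on the right to the carbon of the hydroxyl group. The fluorine of the 3-fluorophenyl member stands further off, at the meta position of the aryl ring.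

The four reaction energies are electronic energies, computed for the gas phase; one definition serves both members: right-hand side less left-hand side, taken between the reactant and the product, each at its lowest located minimum; two reaction energies within 1.0 kcal/mol of each other are too close to call; otherwise the more negative one is named as the lower; the structures of reactants and products were optimised once, at B3LYP-D3(BJ)/def2-SVP, and both levels use them.

For the reaction energy at B3LYP-D3(BJ)/def2-SVP the calculation returns 14.1 kcal/mol for the tert-butyl member and 12.1 kcal/mol for the 3-fluorophenyl member, so that the 3-fluorophenyl member lies 2.0 kcal/mol lower.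

The tert-butyl member's reaction energy at ωB97M-V/def2-TZVP amounts to 14.7 kcal/mol, the 3-fluorophenyl member's to 12.8 kcal/mol; the two differ by 1.9 kcal/mol, with the 3-fluorophenyl member the lower.

On paper, the 3-fluorophenyl member's reaction forwards and the tert-butyl member's backwards add up to an exchange, whose energy is the 3-fluorophenyl member's reaction energy less the tert-butyl member's.

The step from B3LYP-D3(BJ)/def2-SVP to ωB97M-V/def2-TZVP changes the reaction energy of the tert-butyl member by +0.6 kcal/mol and that of the 3-fluorophenyl member by +0.7 kcal/mol: the difference goes from -2.0 kcal/mol to -1.9 kcal/mol, a change of 0.1 kcal/mol.

The count for this class covers 148 pairs built from 120 reactions: 0.6 kcal/mol is the median size of a difference's change, 0.8 kcal/mol that of a reaction energy's shift; in eight pairs out of ten the change is 1.2 kcal/mol or less; for the 89 pairs that can be ranked at B3LYP-D3(BJ)/def2-SVP, the ranking at ωB97M-V/def2-TZVP is the same in 65, reversed in 1 and too close to call in 23; this pair is one of the pairs counted for the class.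

If a pair is a new one of this class, take the difference as it stands at B3LYP-D3(BJ)/def2-SVP and use that value at ωB97M-V/def2-TZVP: eight pairs out of ten stay within 1.2 kcal/mol; the lower member stays the lower in 65 of 89 pairs that can be ranked; one reaction energy alone shifts by 0.8 kcal/mol in the median, more than the 0.6 kcal/mol of a difference but short of double; whether either level is right in itself, these counts do not say.

For this pair the rule is off by 0.1 kcal/mol, a miss within the 1.2 kcal/mol that covers eight pairs in ten; the 3-fluorophenyl member stays the lower member, at B3LYP-D3(BJ)/def2-SVP and at ωB97M-V/def2-TZVP.

How often such an estimate holds was counted on some computed cases of the class; for further cases it may hold less often.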